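In `C=[C:3](N)/[C:1](=[CH:8]/C(N)=O)[NH2:2]>>C=[C:3](N)[CH:8](C(N)=O)[C-:1]=[NH2+:2]`, C3-C8 forms and C1-C3 breaks: those are the two bonds to be made and broken. Sorted by what happens to the bonds, this step stands with steps that start from one molecule, from a public data set, recomputed at one level, in which likewise a carbon-carbon bond forms, a carbon-carbon bond breaks, a carbon-nitrogen single bond becomes a double bond and a carbon-carbon double bond becomes a single bond. Membership goes by the changing bonds and by which of them share an atom, not by what else the molecule bears; the largest member has 10 non-hydrogen atoms.

What are you looking at? The reactant is an open chain, a diene with an amino group on each of its two inner carbons. Start at the end of the chain: a methylene carbon is doubly bonded to C3, and C3 bears an amino group. C3 is singly bonded to C1. C1 carries N2, an amino nitrogen, and a double bond to C8. C8 holds one hydrogen and a primary amide group. Which atom does C3 end up on? On C8, its neighbour's neighbour. At the saddle point C1, C3 and C8 form a three-membered ring, with N2 outside it. What is new in the product? C8 is now a saturated carbon bearing C3, C1, its hydrogen and the amide group. C1-C8 drops to a single bond, and C1-N2 rises to a double bond. C1 is left with two neighbours, C8 and N2, and carries a formal negative charge, while N2 carries a formal positive charge and two hydrogens.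

In this class one molecule passes through the saddle point; its barriers here are measured from the minimum at the reactant end of the path, at B3LYP-D3(BJ)/def2-SVP, gas phase, on that level's own geometries and harmonic frequencies. At absolute zero the vibrations still hold energy, the zero-point energy; its change up to the saddle point corrects the electronic barrier. With zero-point energy the barrier of this step reads 80.7 kcal/mol, in electronic energy 83.0 kcal/mol: they differ by the correction, -2.3 kcal/mol. The class is counted over 110 steps: their median correction is -2.0 kcal/mol, and four in five of them fall between -2.6 kcal/mol and -1.6 kcal/mol; the step told here lies inside that range. Taking 2.0 kcal/mol off the electronic barrier of each of these steps gave the one with zero-point energy to within 0.6 kcal/mol in at least four cases in five: the margin to keep. For this step the median correction gives 81.0 kcal/mol, the computed barrier 80.7 kcal/mol: a gap of 0.3 kcal/mol, inside the margin.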